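The 3,5-difluorophenyl member: `C[C:4]1=[CH:6][CH:10]=[C:9](c2cc(F)cc(F)c2)[CH2:5][S:2](=O)(=O)[CH2:8]1>>C[C:4](/[CH:6]=[CH:10]\[C:9](c1cc(F)cc(F)c1)=[CH2:5])=[CH2:8].O=[S:2]=O`. The isopropoxy member: `CC(C)O[C:9]1=[CH:10][CH:6]=[C:4](C)[CH2:8][S:2](=O)(=O)[CH2:5]1>>CC(C)O[C:9](/[CH:10]=[CH:6]\[C:4](C)=[CH2:8])=[CH2:5].O=[S:2]=O`. As drawn, from left to right, either reaction is a cheletropic loss of sulfur dioxide from a 2,7-dihydrothiepine 1,1-dioxide to a hexa-1,3,5-triene whose middle double bond is cis along the chain.

The 3,5-difluorophenyl member and the isopropoxy member share a seven-membered ring of six carbon atoms and one sulfur atom, and the sulfur atom carries two oxygen atoms. Going round the ring from S2, the atoms are the methylene carbon C8, then C4, C6, C10, C9 and the methylene carbon C5, which is bonded to S2. C4 and C6 are joined by a double bond, as are C9 and C10, and C4 carries a methyl group. C5-S2 and C8-S2 break. No new bond forms between atoms that were apart in the reactant. S2 departs with its two oxygen atoms as sulfur dioxide, and the ring is gone. Along the carbon chain that stays, C5-C9 rises to a double bond, C10-C6 rises to a double bond and C4-C8 rises to a double bond; C9-C10 drops to a single bond and C6-C4 drops to a single bond. The organic product is an open triene with methylene ends at C5 and C8 and a cis double bond between C6 and C10. The one group that is changed sits on C9: a 3,5-difluorophenyl ring joined through a carbon atom in the 3,5-difluorophenyl member, an isopropoxy group joined through its oxygen atom in the isopropoxy member. C9 holds no bond to sulfur. It stands next to C5, one of the two carbon atoms that part from S2.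

Which barrier is the lower is said only for gaps over 1.0 kcal/mol; one set of geometries, from the gas phase, serves both media; every barrier below is an electronic energy at B3LYP-D3(BJ)/def2-SVP; a barrier means, for both members, the height above the reactant at its lowest located minimum. The 3,5-difluorophenyl member's barrier stands at 22.7 kcal/mol and the isopropoxy member's at 18.6 kcal/mol in the gas phase; the isopropoxy member's is the lower by 4.1 kcal/mol. The 3,5-difluorophenyl member comes to a barrier of 22.8 kcal/mol in a conductor-like polarizable continuum model of toluene, the isopropoxy member to one of 18.6 kcal/mol; the gap is 4.2 kcal/mol, and the lower barrier is the isopropoxy member's. Going from the gas phase to the conductor-like model of toluene, the barrier of the 3,5-difluorophenyl member moves by +0.1 kcal/mol, that of the isopropoxy member by 0.0 kcal/mol; the gap between the two, counted as the isopropoxy member's barrier less the 3,5-difluorophenyl member's, changes from -4.1 kcal/mol to -4.2 kcal/mol, by 0.1 kcal/mol. With 128 pairs of 92 reactions of this class counted, a gap moves by 0.1 kcal/mol in the median where a barrier moves by 0.7 kcal/mol (sizes alone), and by 0.3 kcal/mol or less in eight pairs of ten; counted over the 67 pairs whose gap is called in the gas phase: the same order in the conductor-like model of toluene in 61, the other order in none, too close to call in 6; this pair is one of those counted. For a further pair of this class, the gap in the gas phase stands for the gap in the conductor-like model of toluene, give or take 0.3 kcal/mol in eight cases of ten; the barriers themselves move at least twice as far: 0.7 kcal/mol in the median against 0.1 kcal/mol; none of these numbers says how accurate the continuum model is. This pair's gap moves by 0.1 kcal/mol, within the allowance of 0.3 kcal/mol; the isopropoxy member has the lower barrier in the gas phase and in the conductor-like model of toluene alike: the order holds.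

How often such an estimate holds was counted on some computed cases of the class; for further cases it may hold less often.

Outside that comparison, on the same geometries, the more reliable ωB97M-V/def2-TZVP gives gas-phase barriers of 38.5 kcal/mol for the 3,5-difluorophenyl member and 36.5 kcal/mol for the isopropoxy member.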